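`C=C/[CH:2]=[N+:3](/C)[O-:1].CCC[C:9]#[C:5]C`

The ring where the bonds change holds five atoms: O1, N3, C2, C5 and C9. Here is the step as drawn: `C=C/[CH:2]=[N+:3](/C)[O-:1].CCC[C:9]#[C:5]C>>C=C[C@@H:2]1[N:3](C)[O:1][C:9](CCC)=[C:5]1C`. I read the left side. C2 is double-bonded to N3, N3 carries a methyl group and a positive charge, and O1 carries the negative charge. C2 also carries the vinyl group. On the alkyne, C9 has the propyl chain and C5 has the methyl group. Now the right side. Two bonds form: C2-C5 and O1-C9. C2-N3 drops to a single bond. C5-C9 is drawn triple on the left and double on the right.

The step drawn here, read from left to right, is a 1,3-dipolar cycloaddition of a nitrone to an alkyne.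

So, how high is the barrier? And which number do I mean by that word? Does the kind of energy move it? Does the method move it? I fix my convention now: unless the sentence names something else, read every energy as electronic energy at ωB97M-V/def2-TZVP on geometries from B3LYP-D3(BJ)/def2-SVP in the gas phase and every barrier as measured from the separated molecules. The calculation gives a 16.1 kcal/mol barrier at ωB97M-V/def2-TZVP//B3LYP-D3(BJ)/def2-SVP in the gas phase, in electronic energy, above the separated molecules.

I start with the bare electronic energy and add terms one at a time. I now have a 17.1 kcal/mol barrier at ωB97M-V/def2-TZVP//B3LYP-D3(BJ)/def2-SVP in the gas phase, in electronic energy with zero-point energy, above the separated molecules. Going from electronic energy to electronic energy with zero-point energy at B3LYP-D3(BJ)/def2-SVP in the gas phase moves the barrier, counted from the separated molecules, by 1.0 kcal/mol: the two values count as about the same.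

The enthalpy of activation is the heat content of the saddle point minus that of the separated molecules, with zero-point and thermal motion counted in. I note a 16.5 kcal/mol barrier at ωB97M-V/def2-TZVP//B3LYP-D3(BJ)/def2-SVP in the gas phase, in enthalpy, above the separated molecules. Going from electronic energy to enthalpy at B3LYP-D3(BJ)/def2-SVP in the gas phase moves the barrier, counted from the separated molecules, by 0.4 kcal/mol: the two values count as about the same.

Now free energy. I write down a 31.0 kcal/mol barrier at ωB97M-V/def2-TZVP//B3LYP-D3(BJ)/def2-SVP in the gas phase, in free energy (harmonic, 1 atm), above the separated molecules. Going from electronic energy to free energy (harmonic, 1 atm) at B3LYP-D3(BJ)/def2-SVP in the gas phase raises the barrier, counted from the separated molecules, by 14.9 kcal/mol.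

I treat the low modes next. That step carries a 31.1 kcal/mol barrier at ωB97M-V/def2-TZVP//B3LYP-D3(BJ)/def2-SVP in the gas phase, in free energy (low modes after Grimme, 1 atm), above the separated molecules. Going from electronic energy to free energy (low modes after Grimme, 1 atm) at B3LYP-D3(BJ)/def2-SVP in the gas phase raises the barrier, counted from the separated molecules, by 15.0 kcal/mol.

The standard state changes now. The harmonic route shows a 29.1 kcal/mol barrier at ωB97M-V/def2-TZVP//B3LYP-D3(BJ)/def2-SVP in the gas phase, in free energy (harmonic, 1 M), above the separated molecules. Going from electronic energy to free energy (harmonic, 1 M) at B3LYP-D3(BJ)/def2-SVP in the gas phase raises the barrier, counted from the separated molecules, by 13.0 kcal/mol. The Grimme route shows a 29.2 kcal/mol barrier at ωB97M-V/def2-TZVP//B3LYP-D3(BJ)/def2-SVP in the gas phase, in free energy (low modes after Grimme, 1 M), above the separated molecules. Going from electronic energy to free energy (low modes after Grimme, 1 M) at B3LYP-D3(BJ)/def2-SVP in the gas phase raises the barrier, counted from the separated molecules, by 13.1 kcal/mol.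

Now I keep the structures and swap the method. Level after level on the same structures (the saddle point and the minima on both sides, from B3LYP-D3(BJ)/def2-SVP), the barrier in electronic energy above the separated molecules in the gas phase reads 12.4 kcal/mol at B3LYP-D3(BJ)/def2-SVP, 20.2 kcal/mol at B3LYP/6-31G(d), 17.3 kcal/mol at B3LYP-D3(BJ)/def2-TZVP and 16.1 kcal/mol at ωB97M-V/def2-TZVP. I take the shifts one at a time. In electronic energy in the gas phase, the change from B3LYP-D3(BJ)/def2-SVP to B3LYP/6-31G(d)//B3LYP-D3(BJ)/def2-SVP raises the barrier, counted from the separated molecules, by 7.8 kcal/mol. In electronic energy in the gas phase, the change from B3LYP-D3(BJ)/def2-SVP to B3LYP-D3(BJ)/def2-TZVP//B3LYP-D3(BJ)/def2-SVP raises the barrier, counted from the separated molecules, by 4.9 kcal/mol.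

Where does the step lead? The closed ring is the end of the path. The step has a reaction energy of -30.8 kcal/mol at B3LYP-D3(BJ)/def2-SVP in the gas phase, in electronic energy, between the minima at the two ends of the path. It has a reaction energy of -36.8 kcal/mol at ωB97M-V/def2-TZVP//B3LYP-D3(BJ)/def2-SVP in the gas phase, in electronic energy, between the minima at the two ends of the path.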